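Drawn as `C[N+:8]([CH-:6][C:5](Cl)=[CH2:9])=[CH2:4]>>C[N:8]1[CH:6]=[C:5](Cl)[CH2:9][CH2:4]1`, the step carries two substituents other than hydrogen on its reacting atoms: a methyl group on N8 and a chlorine atom on C5. As drawn, from left to right, this step is a 1,5-electrocyclisation of a C-vinyl azomethine ylide.

The reactant `[CH2:9]=[C:5](Cl)[CH-:6][N+:8](=[CH2:4])C` is an open chain of five heavy atoms, running C4, N8, C6, C5, C9, with the methyl group as a branch on N8 and the chlorine atom as a branch on C5. Both ends of this chain are methylene groups: C4 is attached to nitrogen and C9 to carbon. These two end atoms bear hydrogen alone beyond their chain neighbours. N8 bears the positive formal charge. It is doubly bonded to C4 and singly bonded to C6 and to its methyl group. C6 bears the negative formal charge and one hydrogen, and it links N8 to C5. The two formal charges therefore stand on neighbouring atoms, and the molecule as a whole is neutral. C5 bears no hydrogen: its neighbours are C6, the chlorine atom and C9, and its bond to C9 is double.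

Four bonds change in this step. C4-C9 forms, joining the two methylene ends. N8-C4 drops to a single bond, C5-C9 drops to a single bond, and C6-C5 rises to a double bond. No bond breaks and no atom leaves. The product `C[N:8]1[CH:6]=[C:5](Cl)[CH2:9][CH2:4]1` is a five-membered ring closed by the new bond, with no formal charges; its one double bond now lies between C6 and the chlorine-bearing C5.

Electronic energies in the gas phase, barriers from the reactant at its lowest located minimum; both levels on geometries from B3LYP-D3(BJ)/def2-SVP. -0.5 kcal/mol: by so much this step's barrier moves from B3LYP/def2-SVP, 11.1 kcal/mol, to B3LYP-D3(BJ)/def2-SVP, 10.6 kcal/mol. For that change the class's median is -0.5 kcal/mol over 49 steps computed alike; eight of ten lie between -1.0 kcal/mol and +0.1 kcal/mol; this step lies inside that span. A small median move, -0.5 kcal/mol: what counts on a next step of this class computed alike is the allowance, 0.6 kcal/mol around the barrier at B3LYP/def2-SVP with the median added: it held in eight of ten or more of these steps. On this step itself 11.1 kcal/mol with the median added gives 10.6 kcal/mol, 0.0 kcal/mol from the 10.6 kcal/mol at B3LYP-D3(BJ)/def2-SVP: within that allowance; with nothing added the two barriers lie 0.5 kcal/mol apart; this step is itself among the 49 steps counted.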